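I start with the drawing: `C1C[N+:7]([O-:2])=[CH:4]C1.CC(C)OC[C:8]#[CH:9]>>CC(C)OC[C:8]1=[CH:9][O:2][N:7]2CCC[C@H:4]21`. On the left, N7 carries a formal plus charge and O2 a formal minus. C4 bears one hydrogen and is double-bonded to N7, inside a five-membered ring. C9 is the terminal alkyne carbon, with its hydrogen. C8 carries a methylene group, and an ether oxygen links that to an isopropyl group. Two bonds must form: C4-C8 and O2-C9. C4-N7 drops to a single bond, and C8-C9 drops from a triple to a double bond. The new ring holds O2, N7, C4, C8 and C9.

The step drawn here, read from left to right, is a 1,3-dipolar cycloaddition of a nitrone to an alkyne.

What should the structures alone promise? The forecaster reasoned that the cyclic nitrone is locked in its reactive geometry. It expected no extra penalty in the barrier from that ring. The forecaster reasoned that alkynes react less readily than alkenes because their pi bonds are compact and their transition states need more distortion. It expected a barrier above that of an activated alkene. For the overall energy, the forecaster reasoned that two pi bonds become two sigma bonds. It thought the alkyne pi bond weak and expected a step clearly downhill, more so than with an alkene.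

Now I need an energy, so I fix the frame: the setting, unless another is named: electronic energy, ωB97M-V/def2-TZVP//B3LYP-D3(BJ)/def2-SVP, the gas phase, with a barrier measured from the separated molecules. The saddle point stands at a barrier that comes to 11.3 kcal/mol above the separated molecules, in electronic energy at ωB97M-V/def2-TZVP//B3LYP-D3(BJ)/def2-SVP in the gas phase. As to its height, the blind forecast of 17.0 kcal/mol for the barrier in electronic energy above the separated molecules at ωB97M-V/def2-TZVP//B3LYP-D3(BJ)/def2-SVP in the gas phase turned out 5.7 kcal/mol too high.

I go through the kinds of energy one at a time. Next I turn to a barrier that comes to 12.6 kcal/mol above the separated molecules, in electronic energy with zero-point energy at ωB97M-V/def2-TZVP//B3LYP-D3(BJ)/def2-SVP in the gas phase. Enthalpy comes after that, with a barrier that comes to 12.1 kcal/mol above the separated molecules, in enthalpy at ωB97M-V/def2-TZVP//B3LYP-D3(BJ)/def2-SVP in the gas phase. Free energy is the next kind, and I write down a barrier that comes to 25.7 kcal/mol above the separated molecules, in free energy (harmonic, 1 atm) at ωB97M-V/def2-TZVP//B3LYP-D3(BJ)/def2-SVP in the gas phase. The treatment of low modes after Grimme places each vibration's entropy between that of a harmonic oscillator and that of a free rotor, closer to the rotor the softer the vibration, while zero-point energy and enthalpy stay harmonic. That treatment gives a barrier that comes to 26.3 kcal/mol above the separated molecules, in free energy (low modes after Grimme, 1 atm) at ωB97M-V/def2-TZVP//B3LYP-D3(BJ)/def2-SVP in the gas phase. For the other standard state I note a barrier that comes to 23.8 kcal/mol above the separated molecules, in free energy (harmonic, 1 M) at ωB97M-V/def2-TZVP//B3LYP-D3(BJ)/def2-SVP in the gas phase. The same standard state with the low-mode treatment brings a barrier that comes to 24.4 kcal/mol above the separated molecules, in free energy (low modes after Grimme, 1 M) at ωB97M-V/def2-TZVP//B3LYP-D3(BJ)/def2-SVP in the gas phase.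

Now the zero. I move it to the complex. Electronic energy from there gives a barrier that comes to 18.8 kcal/mol above the complex of the two partners, in electronic energy at ωB97M-V/def2-TZVP//B3LYP-D3(BJ)/def2-SVP in the gas phase. The low-mode free energy from that zero comes as a barrier that comes to 20.8 kcal/mol above the complex of the two partners, in free energy (low modes after Grimme, 1 M) at ωB97M-V/def2-TZVP//B3LYP-D3(BJ)/def2-SVP in the gas phase. How far apart do the two zeros lie? Counted from the complex of the two partners the barrier in electronic energy at B3LYP-D3(BJ)/def2-SVP in the gas phase is 9.6 kcal/mol higher than counted from the separated molecules. One caution: in a basis of this size each partner borrows the other's basis functions once the two are close, which lowers the complex and the transition state by a few kcal/mol against the separated molecules (basis-set superposition).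

Where does the step lead? The path ends with a -44.2 kcal/mol reaction energy between the minima at the two ends of the path, in electronic energy at ωB97M-V/def2-TZVP//B3LYP-D3(BJ)/def2-SVP in the gas phase. I set beside it a -42.0 kcal/mol reaction energy between the minima at the two ends of the path, in electronic energy at B3LYP-D3(BJ)/def2-SVP in the gas phase. I also write a -51.7 kcal/mol reaction energy between the separate, relaxed molecules of the two sides, in electronic energy at ωB97M-V/def2-TZVP//B3LYP-D3(BJ)/def2-SVP in the gas phase. The blind forecast of -33.0 kcal/mol for the reaction energy in electronic energy between the separate, relaxed molecules of the two sides at ωB97M-V/def2-TZVP//B3LYP-D3(BJ)/def2-SVP in the gas phase turned out 18.7 kcal/mol too high.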